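`C[C:7](C)=[CH2:2].N[CH:5]=[O:4]`

Look at the ring of atoms in which the bonds change, class. It has four members in both channels, and they are the same four: C7 and C2 of the alkene `C[C:7](C)=[CH2:2]`, C5 and O4 of the amide `N[CH:5]=[O:4]`. C7 carries two methyl groups, C2 is a methylene end, C5 carries the amino group and one hydrogen.

Where is the fork? It lies in which end of the alkene meets which end of the carbonyl group. In channel 1, `C[C:7](C)=[CH2:2].N[CH:5]=[O:4]>>C[C:7]1(C)[O:4][CH:5](N)[CH2:2]1`, C2-C5 forms and C7-O4 forms. In channel 2, `C[C:7](C)=[CH2:2].N[CH:5]=[O:4]>>C[C:7]1(C)[C@@H:5](N)[O:4][CH2:2]1`, C7-C5 forms and C2-O4 forms. In both, C7-C2 drops to a single bond and C5-O4 drops to a single bond. The products are `CC1(C)CC(N)O1` and `CC1(C)CO[C@@H]1N`, each with a four-membered ring that holds one oxygen. In the product of channel 1 the oxygen is bonded to the carbon with the two methyl groups; in the product of channel 2 it is bonded to the methylene carbon.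

You now have three questions. How evenly do the four bonds share the change at each saddle point? Where does the charge sit? How high is each barrier?

A word on the yardstick before any answer: the bond orders are of Wiberg's kind, in the IAO basis and the charges are IAO charges, at B3LYP-D3(BJ)/def2-SVP on the data set's geometries. What do the two saddle points have in common? In the calculation the transition state is central in both channels, and the two channels are about the same in the mean share of their change in bond order that the two forming bonds have made and the charge on C5, all at the transition state.

Now to what differs. How evenly do the bonds change? Here the synchronicity at the transition state of channel 1, 0.84, is smaller than that at the transition state of channel 2, 0.98. For the two new bonds of channel 2 you can say something definite: at the transition state of channel 2, C2-O4 and C7-C5 are about equally far along.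

Where does the charge sit on the alkene carbons? The saddle point of channel 1 shows -0.44 e on C2 at the transition state of channel 1 and 0.26 e on C7. Channel 2 has -0.11 e on C7 at the transition state of channel 2 and -0.07 e on C2. And the oxygen? There the charge on O4 at the transition state of channel 2, -0.57 e, is more positive than that at the transition state of channel 1, -0.61 e.

Now the energies, and you need the convention for them: barriers are counted from the separate reactants, each as the data set optimised it on its own; unless something else is named they are given in electronic energy, in the gas phase, at B3LYP-D3/TZVP. The energies are the RGD1 data set's own, at B3LYP-D3/TZVP; the set assigned each saddle point to its reaction with a trained classifier and reports no path followed from any of them at a DFT level; bond orders and charges are ours, at B3LYP-D3(BJ)/def2-SVP on the data set's geometries.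

What does closing each ring come to between the two sides? The computed answer is that the reaction energy in electronic energy at B3LYP-D3/TZVP in the gas phase (between the molecules of the two sides, each as the data set optimised it on its own) on channel 1, 8.9 kcal/mol, is lower than that on channel 2, 13.6 kcal/mol.

How high are the two barriers? Side by side, from channel 1 to channel 2 the barrier in electronic energy at B3LYP-D3/TZVP in the gas phase (above the separate reactants, each as the data set optimised it on its own) goes up by 8.4 kcal/mol, from 53.9 kcal/mol to 62.3 kcal/mol.

What does that say about the outcome? No winner is named among these channels: the data set holds further channels from this reactant that are not told here.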